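The bonds we have to account for stand in this ring opening, written out on the board: `CCC(=O)[C@H:1]1[CH2:8][C:6](C(F)(F)F)=[N:3]1>>CCC(=O)/[CH:1]=[N:3]/[C:6](C(F)(F)F)=[CH2:8]`. C8-C1 breaks. N3-C1 rises to a double bond. C8-C6 rises to a double bond as well. C6-N3 drops to a single bond. The drawn reactant is a four-membered ring, and we read its atoms off in turn: C1, C8, C6 and N3. The trifluoromethyl group stands on C6, and the propanoyl group stands on C1.

Now we change one thing. We take the propanoyl group off C1, we put a tert-butoxy group in its place, and the board shows `CC(C)(C)O[C@@H:1]1[CH2:8][C:6](C(F)(F)F)=[N:3]1>>CC(C)(C)O/[CH:1]=[N:3]/[C:6](C(F)(F)F)=[CH2:8]`. In the propanoyl member C1 carries a carbonyl carbon, and in the tert-butoxy member C1 carries an oxygen. The varied group therefore sits directly on an atom that loses a bond in this step. We have some questions to put on the board. What does this swap do to the barrier? How long is C8-C1 at each transition state? What charges do C1 and C8 carry there? And where does each member end up?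

We start with the energies. The level is ωB97M-V/def2-TZVP//B3LYP-D3(BJ)/def2-SVP in the gas phase and the energies are given in electronic energy, unless something else is named; a barrier is counted from the reactant at its lowest located minimum. For the swap on C1, going from the propanoyl member to the tert-butoxy member lowers the barrier in electronic energy above the reactant at its lowest located minimum at ωB97M-V/def2-TZVP//B3LYP-D3(BJ)/def2-SVP in the gas phase by 11.1 kcal/mol, from 35.5 kcal/mol to 24.4 kcal/mol.

We turn to the two transition states. The bond orders are of Wiberg's kind, in the IAO basis and the charges are IAO charges, at B3LYP-D3(BJ)/def2-SVP. The swap sits on C1. The bond to ask about is C8-C1. In the optimised structures, C8-C1 at the transition state of the tert-butoxy member, 2.03 Å, is shorter than that bond at the transition state of the propanoyl member, 2.11 Å. Where does each saddle point lie along its path? The transition state is central in both members.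

Now we go to the other end of the path, the open-chain products `C=C(/N=C/C(=O)CC)C(F)(F)F` and `C=C(/N=C/OC(C)(C)C)C(F)(F)F`. In the calculation, the reaction energy in electronic energy between the separate, relaxed molecules of the two sides at ωB97M-V/def2-TZVP//B3LYP-D3(BJ)/def2-SVP in the gas phase for the propanoyl member, -4.0 kcal/mol, is higher than that for the tert-butoxy member, -15.4 kcal/mol.

We come back to the transition states and to the two atoms of the breaking bond. C1 carries the group we changed. At C1, the charge on C1 at the transition state of the propanoyl member, -0.01 e, is more negative than that at the transition state of the tert-butoxy member, 0.23 e. C8 is the other end of that bond, and it stays attached to C6. At C8, the charge on C8 at the transition state of the tert-butoxy member, -0.39 e, is more negative than that at the transition state of the propanoyl member, -0.30 e. Does the charge on C8 go along with the barrier here?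

In this pair the lower barrier in electronic energy above the reactant at its lowest located minimum at ωB97M-V/def2-TZVP//B3LYP-D3(BJ)/def2-SVP in the gas phase goes with the more negative charge on C8 at the transition state.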